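`COC(=O)[CH:4]=[N+:3]=[N-:7].C[C:8]#[C:1]c1ncco1`

What sits on the reacting atoms? C4 carries the ester group and one hydrogen. It is bonded to N3, and N3 is bonded to the end nitrogen N7. On the alkyne, C1 carries the oxazole ring and C8 carries a methyl group. I write the step down: `COC(=O)[CH:4]=[N+:3]=[N-:7].C[C:8]#[C:1]c1ncco1>>COC(=O)[C@@H:4]1[N:3]=[N:7][C:8](C)=[C:1]1c1ncco1`. As drawn, from left to right, this step is a 1,3-dipolar cycloaddition of a diazo compound to an alkyne.

I read the changes off the drawing. C4-C1 forms. N7-C8 forms. C4-N3 drops to a single bond. C1-C8 is triple on the left and double on the right. A ring of five atoms closes: C4, N3, N7, C8, C1.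

Now the height of the climb. The forecaster reasoned that the ester group on C4 would lower the occupied orbital and slow the step. It reasoned that the oxazole ring on C1 would lower the empty orbital and help. The forecaster thought the methyl group on C8 would add to the barrier.

What about the end of the path? The forecaster expected two new sigma bonds to outweigh the two pi bonds given up. It thought the new ring would give back some of that gain. It concluded that the step would run downhill.

I need a convention before any energy. Unless something else is named, an energy here is an electronic energy at ωB97M-V/def2-TZVP on geometries from B3LYP-D3(BJ)/def2-SVP in the gas phase, and a barrier is counted from the complex of the two partners. The calculation has a barrier in electronic energy above the complex of the two partners at ωB97M-V/def2-TZVP//B3LYP-D3(BJ)/def2-SVP in the gas phase that comes to 25.2 kcal/mol. For this climb, the blind forecast of 19.0 kcal/mol for the barrier in electronic energy above the complex of the two partners at ωB97M-V/def2-TZVP//B3LYP-D3(BJ)/def2-SVP in the gas phase came out 6.2 kcal/mol too low.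

I go through the kinds of energy one at a time. Zero-point energy comes first, and I get a barrier in electronic energy with zero-point energy above the complex of the two partners at ωB97M-V/def2-TZVP//B3LYP-D3(BJ)/def2-SVP in the gas phase that comes to 25.2 kcal/mol. Enthalpy is next, with a barrier in enthalpy above the complex of the two partners at ωB97M-V/def2-TZVP//B3LYP-D3(BJ)/def2-SVP in the gas phase that comes to 24.3 kcal/mol. Then comes the harmonic treatment, with a barrier in free energy (harmonic, 1 atm) above the complex of the two partners at ωB97M-V/def2-TZVP//B3LYP-D3(BJ)/def2-SVP in the gas phase that comes to 26.7 kcal/mol.

In the treatment after Grimme, each vibration's entropy lies between that of a harmonic oscillator and that of a free rotor, the softer the vibration the closer to the rotor, while zero-point energy and enthalpy stay harmonic. That treatment brings a barrier in free energy (low modes after Grimme, 1 atm) above the complex of the two partners at ωB97M-V/def2-TZVP//B3LYP-D3(BJ)/def2-SVP in the gas phase that comes to 26.2 kcal/mol.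

The standard state is the last switch. The harmonic route ends at a barrier in free energy (harmonic, 1 M) above the complex of the two partners at ωB97M-V/def2-TZVP//B3LYP-D3(BJ)/def2-SVP in the gas phase that comes to 26.7 kcal/mol. The route with treated low modes ends at a barrier in free energy (low modes after Grimme, 1 M) above the complex of the two partners at ωB97M-V/def2-TZVP//B3LYP-D3(BJ)/def2-SVP in the gas phase that comes to 26.2 kcal/mol.

I keep the geometries and change the level. On the geometries optimised at B3LYP-D3(BJ)/def2-SVP, the saddle point's and those of the minima on both sides, the barrier in electronic energy above the complex of the two partners in the gas phase comes to 24.4 kcal/mol at B3LYP-D3(BJ)/def2-SVP, 26.1 kcal/mol at M06-2X/6-311+G(d,p), 27.3 kcal/mol at M06-2X/def2-TZVP, 26.6 kcal/mol at ωB97X-D/6-311+G(d,p) and 25.2 kcal/mol at ωB97M-V/def2-TZVP. I take the shifts one at a time. In electronic energy in the gas phase, the change from B3LYP-D3(BJ)/def2-SVP to M06-2X/6-311+G(d,p)//B3LYP-D3(BJ)/def2-SVP raises the barrier, counted from the complex of the two partners, by 1.7 kcal/mol. In electronic energy in the gas phase, the change from B3LYP-D3(BJ)/def2-SVP to M06-2X/def2-TZVP//B3LYP-D3(BJ)/def2-SVP raises the barrier, counted from the complex of the two partners, by 2.9 kcal/mol. In electronic energy in the gas phase, the change from B3LYP-D3(BJ)/def2-SVP to ωB97X-D/6-311+G(d,p)//B3LYP-D3(BJ)/def2-SVP raises the barrier, counted from the complex of the two partners, by 2.2 kcal/mol.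

Now the far end of the path. The step ends with a reaction energy in electronic energy between the minima at the two ends of the path at B3LYP-D3(BJ)/def2-SVP in the gas phase that comes to -40.2 kcal/mol. The path closes with a reaction energy in electronic energy between the minima at the two ends of the path at ωB97M-V/def2-TZVP//B3LYP-D3(BJ)/def2-SVP in the gas phase that comes to -45.5 kcal/mol. The blind forecast of -40.0 kcal/mol for the reaction energy in electronic energy between the minima at the two ends of the path at ωB97M-V/def2-TZVP//B3LYP-D3(BJ)/def2-SVP in the gas phase came out 5.5 kcal/mol too high.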